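Start with what hangs on the ring in `C[c:9]1[n:3][n:4](-c2cccc(-c3ccoc3)c2)[c:8](=O)[o:2]1`. The reactant is built on a five-membered ring. C9 carries a methyl group. N4 carries the aryl group, a benzene ring with a furan ring on it. C8 carries the ring's carbonyl oxygen. O2 sits between C8 and C9, and N3 sits between C9 and N4.

Here is the whole change: `C[c:9]1[n:3][n:4](-c2cccc(-c3ccoc3)c2)[c:8](=O)[o:2]1>>C[C:9]#[N+:3][N-:4]c1cccc(-c2ccoc2)c1.O=[C:8]=[O:2]`. As drawn, from left to right, this step is a loss of carbon dioxide from a 1,3,4-oxadiazol-2(3H)-one to a nitrile imine.

Two bonds break, C9-O2 and N4-C8. C8 and O2 leave with the carbonyl oxygen as `O=C=O`. C9, N3 and N4 remain in `CC#[N+][N-]c1cccc(-c2ccoc2)c1`, with the methyl group and the aryl group at its two ends.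

What would one guess from these structures alone? The forecaster reasoned that nothing would be gained until the dipole and the carbon dioxide were almost complete. The forecaster concluded that the step should be strongly uphill and that the transition state should therefore be late. The forecaster argued that the nitrogen lone pair should strengthen N4-C8 by feeding into the carbonyl at C8. The forecaster expected C9-O2 to stretch first and N4-C8 to let go only past the transition state. The forecaster concluded that this order would give a path in two stages. The forecaster assumed that this loss of carbon dioxide would need forcing heat, and it guessed a barrier somewhat above the cost of the step.

Now to the calculation. What follows is electronic energy at B3LYP-D3(BJ)/def2-SVP in the gas phase wherever nothing else is named, with each barrier counted from the minimum at the reactant end of the path. Bond orders are Wiberg bond orders in the IAO basis.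

Begin on the climb with the two ring bonds, C9-O2 and N4-C8. At 25% of the stretch of the path in which the bonds change the electronic energy at B3LYP-D3(BJ)/def2-SVP in the gas phase is 37.7 kcal/mol above the minimum at the reactant end of the path, with C9-O2 at 1.86 Å (bond order 0.62), N4-C8 at 1.51 Å (0.90).

Where does the transition state lie? The transition state lies at 55% of the stretch of the path in which the bonds change. At that top the calculation finds a barrier in electronic energy above the minimum at the reactant end of the path at B3LYP-D3(BJ)/def2-SVP in the gas phase that comes to 54.0 kcal/mol. Next to it stands a barrier in electronic energy above the minimum at the reactant end of the path at ωB97M-V/def2-TZVP//B3LYP-D3(BJ)/def2-SVP in the gas phase that comes to 59.5 kcal/mol. On the height of the climb, the blind forecast of 40.0 kcal/mol for the barrier in electronic energy above the minimum at the reactant end of the path at B3LYP-D3(BJ)/def2-SVP in the gas phase was 14.0 kcal/mol too low. The blind forecast that the transition state would be late holds: judged by how far the bond changes have come, the transition state is late.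

Do C9-O2 and N4-C8 change one after the other or together? The forecast that C9-O2 would change before N4-C8 along the path has the numbers leaning for it: they put C9-O2 ahead, though not by enough on every measure for a firm call. Bond by bond, C9-O2 reaches half of its change at 30% of the stretch of the path in which the bonds change, and N4-C8 reaches half of its change at 52% of that stretch. As for the shape of the path, the blind forecast that the path would run in two stages does not hold: the path runs in one stage.

Beyond the top, look again at the same pair, C9-O2 and N4-C8. At 76% of the stretch of the path in which the bonds change the electronic energy at B3LYP-D3(BJ)/def2-SVP in the gas phase is 50.7 kcal/mol above the minimum at the reactant end of the path, with C9-O2 at 2.55 Å (bond order 0.04), N4-C8 at 2.00 Å (0.29).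

The point at 76% of that stretch is not the path's end: its energy stands 12.4 kcal/mol above the minimum at the product end of the path. The calculation gives a reaction energy of 38.3 kcal/mol in electronic energy between the minima at the two ends of the path at B3LYP-D3(BJ)/def2-SVP in the gas phase.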